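Let us start at the board with what sits on the atoms that react. Here is the reaction as drawn: `[BH3-:1][NH3+:7].Brc1ccc(C[CH:9]=[O:4])cc1>>[BH2:1][NH2:7].Brc1ccc(C[CH2:9][OH:4])cc1`. In the left partner, B1 and N7 are joined to each other. B1 carries three hydrogens, one of them H1, and a formal negative charge; N7 also carries three hydrogens, one of them H7, and a formal positive charge. In the right partner, C9 bears one hydrogen and a double bond to O4, and a methylene group links C9 to a benzene ring with a bromine in the para position. The bromine and the ring stand away from the atoms that carry labels.

As drawn, from left to right, this step is a transfer of two hydrogens from an amine borane to a carbonyl group.

Reading across the arrow, H1 moves from B1 to C9, and H7 moves from N7 to O4. Two bonds form, H1-C9 and H7-O4. Two bonds break, B1-H1 and H7-N7. C9-O4 drops to a single bond.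

That leaves several things open, and we write them on the board. Where along the path does the transition state lie? How high is the climb to it? Which of the two new bonds has come further at the transition state, and which of the two old ones? Do the bonds change in one stage, or one after the other?

We need two conventions for the readings. Our energies come with this one: what follows is electronic energy at B3LYP-D3(BJ)/def2-SVP in the gas phase wherever nothing else is named, with each barrier counted from the complex of the two partners. Charges are IAO charges and bond orders are Wiberg bond orders in the IAO basis.

Now we walk along the path from the reactant end, with four bonds to watch: the two that form and the two that break. 3% into the stretch of the path in which the bonds change, the electronic energy at B3LYP-D3(BJ)/def2-SVP in the gas phase stands at 2.9 kcal/mol above the complex of the two partners; H7-O4 is 1.75 Å long (bond order 0.08), H1-C9 is 2.01 Å long (0.07), H7-N7 is 1.04 Å long (0.82), B1-H1 is 1.23 Å long (0.89).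

Next we go to the top of the climb. Where does it lie? The transition state lies at 44% of the stretch of the path in which the bonds change, and judged by how far the bond changes have come, the transition state is early.

What do our four bonds look like at that saddle point? 44% into the stretch of the path in which the bonds change, the electronic energy at B3LYP-D3(BJ)/def2-SVP in the gas phase stands at 9.1 kcal/mol above the complex of the two partners; H7-O4 is 1.38 Å long (bond order 0.29), H1-C9 is 1.37 Å long (0.44), H7-N7 is 1.15 Å long (0.61), B1-H1 is 1.38 Å long (0.50).

And the height of the climb? The calculation gives a 9.1 kcal/mol barrier in electronic energy above the complex of the two partners at B3LYP-D3(BJ)/def2-SVP in the gas phase. Beside it stands a 13.3 kcal/mol barrier in electronic energy above the complex of the two partners at ωB97M-V/def2-TZVP//B3LYP-D3(BJ)/def2-SVP in the gas phase.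

Let us take the new bonds at the saddle point, one against the other. At the transition state, H7-O4 is less advanced than H1-C9. Then we do the same for the two bonds that break. B1-H1 is further along than H7-N7 at the transition state.

Now the question of sequence, beginning with the hydrogen that travels between nitrogen and oxygen. We look at the bond it leaves and the bond it makes. H7-N7 is half changed at 51% of the stretch of the path in which the bonds change, and H7-O4 is half changed at 51% of that stretch. Along the path H7-O4 and H7-N7 change together, and along the path the bonds change in one stage.

We go on past the saddle point and keep the same four bonds on the board. This time our eye is on what remains of the two old bonds and on the two new ones.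

75% into the stretch of the path in which the bonds change, the electronic energy at B3LYP-D3(BJ)/def2-SVP in the gas phase stands at 7.0 kcal/mol below the complex of the two partners; H7-O4 is 0.99 Å long (bond order 0.74), H1-C9 is 1.12 Å long (0.82), H7-N7 is 1.66 Å long (0.14), B1-H1 is 1.71 Å long (0.12). At 75% of that stretch the path is not yet at its end: the energy there lies 11.4 kcal/mol above the minimum at the product end of the path. Over the whole step the calculation finds a -18.4 kcal/mol reaction energy in electronic energy between the minima at the two ends of the path at B3LYP-D3(BJ)/def2-SVP in the gas phase.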